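Reading the drawing of `c1coc(-c2cc[n:9][c:2]([N:3]=[N+:1]=[N-:7])c2)n1`: the ring nitrogen N9 of a pyridine has C2 as one neighbour, and C2 carries an azide group through N3. The azide chain runs N3, N1, N7, with N7 at its free end, a formal plus charge on N1 and a formal minus charge on N7. N9 bears no substituent. Its other neighbour is a ring carbon with a hydrogen on it. The other ring neighbour of C2 also bears a hydrogen, and the next ring carbon along carries an oxazole ring, attached through the oxazole carbon that lies between its oxygen and its nitrogen. That places the oxazole para to N9 and meta to C2, bonded to neither atom directly.

Now the step itself. It is an isomerisation: one molecule goes in, one comes out, and nothing breaks as drawn. The free end of the azide bonds to the ring nitrogen, so N9-N7 forms. C2-N3 gains double-bond character. N1 stays joined to both N3 and N7, and the formal charges of the azide are gone from the drawing of the product, `c1coc(-c2cc[n:9]3[n:7][n:1][n:3][c:2]3c2)n1`.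

The new ring runs through N9, N7, N1, N3 and C2. It holds five atoms, four nitrogens and one carbon, and is a tetrazole ring fused to the old pyridine ring. The edge the two rings share is the bond between C2 and N9. N9 is now a bridgehead atom, bonded to three ring neighbours. The oxazole stays on the same ring carbon of the six-membered ring, with its own ring unchanged.

A card of this reaction's class is counted over 57 reactions that we have computed ourselves, each with a path that joins its two ends; each is, as drawn, an azide-tetrazole ring closure; all of them start from a 2-azidopyridine with a group at position 4. Energies are electronic energies at ωB97M-V/def2-TZVP//B3LYP-D3(BJ)/def2-SVP in the gas phase; a barrier counts from the minimum at the reactant end of the path. The card's barriers have a median of 20.1 kcal/mol; eight of ten lie between 19.7 kcal/mol and 20.4 kcal/mol. As an estimate for a member left out, the median of the others has a mean absolute error of 0.2 kcal/mol; for 100% of the members it lies within two kcal/mol. For this reaction the estimate, the median of the other members, is 20.1 kcal/mol. Its calculated barrier is 20.1 kcal/mol. Against the card's middle eight tenths this barrier lies inside the span. The estimate came out exactly right, to the tenth; the card's mean error is 0.2 kcal/mol. At the saddle point, for N9-N7 the card's middle eight tenths run from 1.97 Å to 1.99 Å, the card's estimate is 1.98 Å, the calculated length 1.99 Å. By how far its bonds have changed, this is an early transition state.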